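`COC[N:2]=[N+:8]=[N-:5].COC(=O)[C:9]#[C:7]C(F)(F)F`

Bonds to make: N2-C9 and N5-C7, in `COC[N:2]=[N+:8]=[N-:5].COC(=O)[C:9]#[C:7]C(F)(F)F>>COC[n:2]1[n:8][n:5][c:7](C(F)(F)F)[c:9]1C(=O)OC`. Nothing is drawn as breaking. The reacting bonds of both partners still need a look: C9-C7 is a triple bond on the left and N8-N5 a double bond, and on the right both stand inside the new ring. Reading the substituents off the drawing, N2 carries the methoxymethyl group, C9 the ester group and C7 the trifluoromethyl group. N8 stays bonded to N2 and to N5, so the new ring runs N2, N8, N5, C7, C9. Counted round, the product has a five-membered ring. As drawn, from left to right, this step is a 1,3-dipolar cycloaddition of an azide to an alkyne.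

The saddle point and the minima on both sides were optimised at B3LYP-D3(BJ)/def2-SVP, and that is the geometry's own level. The levels B3LYP-D3(BJ)/def2-TZVP and M06-2X/6-31G(d) are single points on those optimised structures. So there are three open questions for my notes. How far does the barrier shift when only the basis set is changed? How far does it shift when the functional and the basis set are both changed? And how high is the barrier at each level?

On the numbers below: here the level is B3LYP-D3(BJ)/def2-SVP in the gas phase, energies are told in electronic energy and a barrier is measured from the separated molecules, save where something else is named.

Start with the level that changes the basis set alone. In electronic energy in the gas phase, the change from B3LYP-D3(BJ)/def2-SVP to B3LYP-D3(BJ)/def2-TZVP//B3LYP-D3(BJ)/def2-SVP raises the barrier, counted from the separated molecules, by 5.1 kcal/mol. Now the level that differs in both functional and basis set. In electronic energy in the gas phase, the change from B3LYP-D3(BJ)/def2-SVP to M06-2X/6-31G(d)//B3LYP-D3(BJ)/def2-SVP raises the barrier, counted from the separated molecules, by 2.7 kcal/mol.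

With the shifts written down, on to the barriers themselves, beginning at the geometry's own level and keeping the same order of levels after it. Keeping the structures of the saddle point and of the minima on both sides as B3LYP-D3(BJ)/def2-SVP gave them, the barrier in electronic energy above the separated molecules in the gas phase is 6.5 kcal/mol at B3LYP-D3(BJ)/def2-SVP, 11.6 kcal/mol at B3LYP-D3(BJ)/def2-TZVP and 9.2 kcal/mol at M06-2X/6-31G(d). Whenever I quote this barrier later, its level goes with it.

Now the other end of the path, the product against the two separate starting molecules. The step comes out with a reaction energy of -82.7 kcal/mol at B3LYP-D3(BJ)/def2-SVP in the gas phase, in electronic energy, between the separate, relaxed molecules of the two sides. Next in my notes stands a reaction energy of -72.7 kcal/mol at B3LYP-D3(BJ)/def2-TZVP//B3LYP-D3(BJ)/def2-SVP in the gas phase, in electronic energy, between the separate, relaxed molecules of the two sides. The third entry is a reaction energy of -88.2 kcal/mol at M06-2X/6-31G(d)//B3LYP-D3(BJ)/def2-SVP in the gas phase, in electronic energy, between the separate, relaxed molecules of the two sides.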